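Notes to self on the acetyl shift in `C/C=C\C(C)(C)C(C)=O`, which gives `CC(=O)C(C)C=C(C)C`; the labelled version is `C[C:7](=O)[C:6](C)(C)/[CH:8]=[CH:9]\C>>C[C:7](=O)[CH:9](C)[CH:8]=[C:6](C)C`.

What sits where, read from the drawing. C7 is the carbonyl carbon of an acetyl group: it carries the oxygen and one methyl group. C6 is a quaternary carbon bonded to C7, to two methyl groups and to C8. C8 and C9 are the two alkene carbons, each with one hydrogen, and C9 also carries a methyl group. In the product C7 is attached to C9, and C6 keeps its two methyl groups but is now an alkene carbon.

The bonds that change are these. C7-C9 forms. C6-C7 breaks. C6-C8 rises to a double bond, and C8-C9 drops to a single bond. The reacting atoms C6, C7, C8 and C9 make up a ring of four atoms at the transition state.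

Now the view from the structures alone, before any number. The forecaster reasoned that the stretching of the old bond would leave radical character on a tertiary, allylic carbon, and it reasoned that the acetyl fragment would be stabilised as an acyl radical by its oxygen. The forecaster thought that the methyl group on C9 would hold bond formation back there. The forecaster argued that the acetyl group would have to detach from C6 before it could reach C9, so it expected C6-C7 to change before C7-C9. The path should then run in two stages through one transition state: a lengthening of the old bond would come, and then the acyl carbon would swing over and capture C9. The forecaster judged that the saddle point would be central in overall progress, since the old bond should be gone to a large extent and the new one should only be starting. For the barrier, the forecaster reasoned that the cost would be a share of the carbon-carbon bond energy, which it expected the tertiary allylic stabilisation to temper.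

Conventions, so that I can read this later: barriers are counted from the minimum at the reactant end of the path; unless something else is named they are given in electronic energy, in the gas phase, at B3LYP-D3(BJ)/def2-SVP. Also, the bond orders are of Wiberg's kind, in the IAO basis and the charges are IAO charges.

Walking the path from the reactant end, the thing to watch is C7 and its distances to the two carbons on either side. Near the start, at 1% of the stretch of the path in which the bonds change the electronic energy at B3LYP-D3(BJ)/def2-SVP in the gas phase is 19.6 kcal/mol above the minimum at the reactant end of the path, with C7-C9 at 2.60 Å (bond order 0.06), C6-C7 at 1.62 Å (0.88).

Next stop is the top of the profile, same two distances. Up there, at 49% of that stretch the energy is 57.8 kcal/mol, with C7-C9 at 2.13 Å (bond order 0.37), C6-C7 at 2.12 Å (0.35).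

Where does the saddle point lie on this stretch? The transition state comes at 48% of the stretch of the path in which the bonds change. On its position, the blind forecast that the transition state would be central holds: judged by how far the bond changes have come, the transition state is central.

Do the two bonds change one after the other? C6-C7 is half changed at 41% of the stretch of the path in which the bonds change, and C7-C9 is half changed at 57% of that stretch. Turning to the sequence: the blind forecast that C6-C7 would change before C7-C9 along the path has the numbers leaning in its favour: they put C6-C7 ahead, though not by enough on every measure for a firm call. The forecast that the path would run in two stages does not hold: the path runs in one stage.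

How high is the climb? The path's own answer is a barrier in electronic energy above the minimum at the reactant end of the path at B3LYP-D3(BJ)/def2-SVP in the gas phase that comes to 57.8 kcal/mol. The single-point check on the same geometries yields a barrier in electronic energy above the minimum at the reactant end of the path at ωB97M-V/def2-TZVP//B3LYP-D3(BJ)/def2-SVP in the gas phase that comes to 63.4 kcal/mol. For the height, the blind forecast of 43.0 kcal/mol for the barrier in electronic energy above the minimum at the reactant end of the path at B3LYP-D3(BJ)/def2-SVP in the gas phase came out 14.8 kcal/mol too low.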